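In `C[N:2]([CH2:4][CH:5]=[CH2:8])[C:7](C(F)F)=[CH2:9]` the nitrogen N2 carries a methyl group, an allyl chain that begins at C4, and the vinylic carbon C7. C7 in turn bears a difluoromethyl group and the methylene end C9. The allyl chain runs from C4 through C5 to the terminal methylene C8. On the way to `C/[N:2]=[C:7](/C(F)F)[CH2:9][CH2:8][CH:5]=[CH2:4]` C9-C8 forms and N2-C4 breaks. C7-N2 rises to a double bond, as does C4-C5, while C9-C7 drops to a single bond and C5-C8 does likewise. At the saddle point the reacting atoms form a ring of six atoms in the boat shape.

The forecaster reasoned that nitrogen would feed electron density toward C9 and that the methyl group would add to this. It thought that the difluoromethyl group would dampen that effect and raise the barrier somewhat, while it mistakenly held that the same group should steady the positive character growing on N2 and C7, which this electron-withdrawing group would in fact destabilise. The forecaster concluded that these influences would roughly cancel. It expected the boat to cost more than a chair through eclipsing of the two allylic fragments and repulsion between the ends that do not bond. For the energy of reaction, the forecaster argued that a strong imine double bond and a relaxed new carbon-carbon single bond should make the step release energy, and that the fluorinated group would matter little there.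

A convention is needed at this point: barriers are counted from the reactant at its lowest located minimum; unless something else is named they are given in electronic energy, in the gas phase, at ωB97M-V/def2-TZVP//B3LYP-D3(BJ)/def2-SVP. For this saddle point the calculation finds a barrier of 47.2 kcal/mol in electronic energy above the reactant at its lowest located minimum at ωB97M-V/def2-TZVP//B3LYP-D3(BJ)/def2-SVP in the gas phase. On the height of the climb, the blind forecast of 33.0 kcal/mol for the barrier in electronic energy above the reactant at its lowest located minimum at ωB97M-V/def2-TZVP//B3LYP-D3(BJ)/def2-SVP in the gas phase lies 14.2 kcal/mol under the calculated value. The two sides of the step are separated by a -7.9 kcal/mol reaction energy in electronic energy between the separate, relaxed molecules of the two sides at ωB97M-V/def2-TZVP//B3LYP-D3(BJ)/def2-SVP in the gas phase. The blind forecast of -17.0 kcal/mol for the reaction energy in electronic energy between the separate, relaxed molecules of the two sides at ωB97M-V/def2-TZVP//B3LYP-D3(BJ)/def2-SVP in the gas phase lies 9.1 kcal/mol under the calculated value.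

The same saddle point can be quoted in other kinds of energy. With vibrations in their ground state included, going from electronic energy to electronic energy with zero-point energy at B3LYP-D3(BJ)/def2-SVP in the gas phase lowers the barrier, counted from the reactant at its lowest located minimum, by 2.1 kcal/mol. The enthalpy of activation is the difference in heat content between saddle point and reactant, thermal contributions included. For that quantity, going from electronic energy to enthalpy at B3LYP-D3(BJ)/def2-SVP in the gas phase lowers the barrier, counted from the reactant at its lowest located minimum, by 2.3 kcal/mol. Next, going from electronic energy to free energy (harmonic, 1 atm) at B3LYP-D3(BJ)/def2-SVP in the gas phase lowers the barrier, counted from the reactant at its lowest located minimum, by 1.9 kcal/mol. With the other treatment of the low modes one obtains a barrier of 45.4 kcal/mol in free energy (low modes after Grimme, 1 atm) above the reactant at its lowest located minimum at ωB97M-V/def2-TZVP//B3LYP-D3(BJ)/def2-SVP in the gas phase, and the change of standard state leaves a barrier of 45.4 kcal/mol in free energy (low modes after Grimme, 1 M) above the reactant at its lowest located minimum at ωB97M-V/def2-TZVP//B3LYP-D3(BJ)/def2-SVP in the gas phase.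

There remains the level of theory, on unchanged geometries: the barrier in electronic energy above the reactant at its lowest located minimum in the gas phase, always with the saddle point and the minima on both sides as optimised at B3LYP-D3(BJ)/def2-SVP, comes to 43.0 kcal/mol at B3LYP-D3(BJ)/def2-SVP, 40.2 kcal/mol at B3LYP-D3(BJ)/6-31G(d), 46.9 kcal/mol at PBE0-D3(BJ)/def2-SVP and 47.2 kcal/mol at ωB97M-V/def2-TZVP. Against the geometry's own level, going from B3LYP-D3(BJ)/def2-SVP to B3LYP-D3(BJ)/6-31G(d)//B3LYP-D3(BJ)/def2-SVP, in electronic energy in the gas phase, lowers the barrier, counted from the reactant at its lowest located minimum, by 2.8 kcal/mol. In the other case, going from B3LYP-D3(BJ)/def2-SVP to PBE0-D3(BJ)/def2-SVP//B3LYP-D3(BJ)/def2-SVP, in electronic energy in the gas phase, raises the barrier, counted from the reactant at its lowest located minimum, by 4.0 kcal/mol.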